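You begin with two small molecules, and the first thing to ask is what sits on each reacting atom: `[CH:2]#[N+:3][NH-:7].COC(OC)[CH:5]=[CH2:9]>>COC(OC)[C@H:5]1[CH:2]=[N:3][NH:7][CH2:9]1`. The step drawn here, read from left to right, is a 1,3-dipolar cycloaddition of a nitrile imine to an alkene.

Take the nitrile imine, `[CH:2]#[N+:3][NH-:7]`. What does it carry? C2 bears one hydrogen and N7 bears one hydrogen, and N3, between them, bears no group at all. C2 is joined to N3 by a triple bond. N3 has the formal positive charge and N7 the formal negative charge.

Now the alkene, `[CH2:9]=[CH:5]C(OC)OC`. Which atoms react there? The two carbons of the double bond, C5 and C9. C9 is a plain methylene end with two hydrogens. C5 bears one hydrogen and a dimethoxymethyl group, a carbon with its own hydrogen and two methoxy groups. That group stands right next to the reacting atoms, and none of its bonds appears among those that change.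

So which bonds change? Pair the ends of one molecule with the ends of the other: C2 meets C5, and N7 meets C9. Two bonds form, C2-C5 and N7-C9. C2-N3 drops to a double bond, and C5-C9 drops to a single bond. At the saddle point, C2, N3, N7, C9 and C5 form a ring of five atoms.

What is new in the product, `COC(OC)[C@H:5]1[CH:2]=[N:3][NH:7][CH2:9]1`? A five-membered ring now holds the carbon-nitrogen double bond, and both formal charges are gone. C2 now bears C5, N7 keeps its hydrogen and now bears C9, and C5 is a stereocentre carrying the dimethoxymethyl group.

On geometries from B3LYP-D3(BJ)/def2-SVP throughout: electronic energies in the gas phase, with barriers from the separated molecules. At B3LYP-D3(BJ)/def2-SVP this step's barrier is 3.8 kcal/mol, at B3LYP-D3(BJ)/def2-TZVP 6.1 kcal/mol: a move by +2.3 kcal/mol. For that change the class's median is +2.6 kcal/mol over 173 steps computed alike; eight of ten lie between +2.1 kcal/mol and +3.9 kcal/mol; this step lies inside that span. Add the class's median to a barrier at B3LYP-D3(BJ)/def2-SVP: in eight of ten or more of these steps the sum lay within 1.3 kcal/mol of the barrier at B3LYP-D3(BJ)/def2-TZVP; on a next step of the class allow for as much. Tried on this step: 6.4 kcal/mol expected, 6.1 kcal/mol found at B3LYP-D3(BJ)/def2-TZVP: off by 0.3 kcal/mol, inside the allowance.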